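Let us look at what stands on the board: `COC(=O)O[C:9]1=[CH:1][C@H:6]([B:3]2OCCO2)[CH:2]=[CH:8]1>>COC(=O)O[C:9]1=[CH:8][C@@H:2]([B:3]2OCCO2)[CH:6]=[CH:1]1`. The drawing has a five-membered carbon ring. Going round it we meet C9, C1, C6, C2 and C8. C6 is the saturated ring carbon, and it carries one hydrogen and the boron atom B3 of a dioxaborolane group. Its two ring neighbours are C1 and C2, each with one hydrogen. C9 carries the oxygen of a methyl carbonate group and is drawn double to C1, while C2 is drawn double to C8. On the right of the arrow we find B3 on C2. B3-C2 forms and B3-C6 breaks. C6-C1 rises to a double bond and C8-C9 rises to a double bond. C2-C8 drops to a single bond and C9-C1 drops to a single bond.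

The step drawn here, read from left to right, is a [1,5]-sigmatropic shift of a boryl group around a cyclopentadiene ring. The two sides of this step are mirror images of one molecule, which a drawing without stereo marks does not show: the step is degenerate.

From these structures one would expect boron to be a willing migrator, with its empty p orbital bridging C6 and C2 at the transition state. The forecaster reasoned that the two oxygens on boron should blunt that empty orbital. It reasoned that bridging should then be less favourable than for an alkyl-substituted boron. The barrier would then stand above that of a bare borane. The forecaster judged the carbonate on C9 a spectator, two bonds away from both carbons that exchange boron. The forecaster reasoned that the two ends are mirror images of one molecule. Their electronic energies should then be identical.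

Now we ask how high the step climbs, and we need a convention for that question. We fix it here: the setting, unless another is named: electronic energy, ωB97M-V/def2-TZVP//B3LYP-D3(BJ)/def2-SVP, the gas phase, with a barrier measured from the reactant at its lowest located minimum. The calculation places the saddle point at a 14.8 kcal/mol barrier above the reactant at its lowest located minimum, in electronic energy at ωB97M-V/def2-TZVP//B3LYP-D3(BJ)/def2-SVP in the gas phase. The blind forecast of 17.0 kcal/mol for the barrier in electronic energy above the reactant at its lowest located minimum at ωB97M-V/def2-TZVP//B3LYP-D3(BJ)/def2-SVP in the gas phase lies 2.2 kcal/mol over the calculated value.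

One saddle point can carry several numbers, so we walk along the kinds of energy. Zero-point energy is the opening correction, and it brings us to a 14.2 kcal/mol barrier above the reactant at its lowest located minimum, in electronic energy with zero-point energy at ωB97M-V/def2-TZVP//B3LYP-D3(BJ)/def2-SVP in the gas phase. Enthalpy is the next rung, where we write a 13.7 kcal/mol barrier above the reactant at its lowest located minimum, in enthalpy at ωB97M-V/def2-TZVP//B3LYP-D3(BJ)/def2-SVP in the gas phase. Free energy comes next, with a 16.0 kcal/mol barrier above the reactant at its lowest located minimum, in free energy (harmonic, 1 atm) at ωB97M-V/def2-TZVP//B3LYP-D3(BJ)/def2-SVP in the gas phase. The low modes get their own treatment in a 15.0 kcal/mol barrier above the reactant at its lowest located minimum, in free energy (low modes after Grimme, 1 atm) at ωB97M-V/def2-TZVP//B3LYP-D3(BJ)/def2-SVP in the gas phase.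

The standard state fixes the concentration of dissolved species, or the pressure of a gas, to which a free energy is referred. With that state changed, the harmonic treatment has a 16.0 kcal/mol barrier above the reactant at its lowest located minimum, in free energy (harmonic, 1 M) at ωB97M-V/def2-TZVP//B3LYP-D3(BJ)/def2-SVP in the gas phase. The low-mode treatment has a 15.0 kcal/mol barrier above the reactant at its lowest located minimum, in free energy (low modes after Grimme, 1 M) at ωB97M-V/def2-TZVP//B3LYP-D3(BJ)/def2-SVP in the gas phase.

Now to where the step leads. The path closes on a reaction energy that comes to -0.9 kcal/mol between the minima at the two ends of the path, in electronic energy at B3LYP-D3(BJ)/def2-SVP in the gas phase. It also has a reaction energy that comes to -0.7 kcal/mol between the minima at the two ends of the path, in electronic energy at ωB97M-V/def2-TZVP//B3LYP-D3(BJ)/def2-SVP in the gas phase. The step has a reaction energy that comes to 0.0 kcal/mol between the reactant and the product, each at its lowest located minimum, in electronic energy at ωB97M-V/def2-TZVP//B3LYP-D3(BJ)/def2-SVP in the gas phase. The blind forecast of 0.0 kcal/mol for the reaction energy in electronic energy between the reactant and the product, each at its lowest located minimum at ωB97M-V/def2-TZVP//B3LYP-D3(BJ)/def2-SVP in the gas phase is exactly the calculated value and counts as a hit.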